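Reading `[BH3-:9][NH3+:6].COC(=O)c1ccc([N:3]=[CH2:1])cc1>>[BH2:9][NH2:6].COC(=O)c1ccc([NH:3][CH3:1])cc1` outward from the reacting atoms, boron B9 and nitrogen N6 of the amine borane `[BH3-:9][NH3+:6]` each carry three hydrogens, while the imine `[CH2:1]=[N:3]c1ccc(C(=O)OC)cc1` has a methylene end at C1 and an aromatic ring on N3. The step drawn here, read from left to right, is a transfer of two hydrogens from an amine borane to an imine. In the amine borane, B9 bears a formal negative charge and N6 a formal positive one. H9 is one of the three hydrogens on B9, and H6 is one of the three on N6. In the imine, C1 and N3 are joined by a double bond, and the ring holds a methyl ester group at the position para to N3. On the product side stand two neutral molecules. The first is `[BH2:9][NH2:6]`, with two hydrogens left on B9 and two on N6, and with the formal charges of the amine borane gone. The second is `[CH3:1][NH:3]c1ccc(C(=O)OC)cc1`, a secondary amine in which C1 is now a methyl carbon and N3 carries one hydrogen. Two bonds form: H6-N3 and H9-C1. Two bonds break: H6-N6 and B9-H9. C1-N3 drops to a single bond. The hydrogen taken from boron ends up on carbon, and the one taken from nitrogen ends up on nitrogen. Energies, geometries and harmonic frequencies alike come from B3LYP-D3(BJ)/def2-SVP, gas phase; in this class two molecules become two others; both reaction energies are taken between the separate, relaxed molecules of the two sides, the reactant side's energy being taken off the product side's. For this step the calculation gives a reaction energy of -37.7 kcal/mol in electronic energy and of -36.6 kcal/mol with zero-point energy: its correction is +1.1 kcal/mol. The correction is a change in zero-point energy, the energy that every vibration keeps even at absolute zero: the product side's less the reactant side's. Over 2,071 computed steps of every class in which two molecules become two others (up to 23 non-hydrogen atoms), the median correction is +1.2 kcal/mol, four in five from -0.2 kcal/mol to +1.8 kcal/mol; so a step of no known class is estimated by its electronic reaction energy plus 1.2 kcal/mol, with 1.4 kcal/mol as the margin. A step run backwards has the opposite correction, though, so that estimate holds only for steps like those counted. In this one class 127 steps are counted: median correction +1.7 kcal/mol, four fifths of them between +1.3 kcal/mol and +2.1 kcal/mol; the step told here stands under that range. For a further step of the class: add 1.7 kcal/mol to its electronic reaction energy to obtain the one with zero-point energy; margin 0.4 kcal/mol (how far that range reaches from its median); such a margin covers the correction alone and says nothing of how accurate either reaction energy is. For this step the coarser estimate is -36.5 kcal/mol, the computed value -36.6 kcal/mol: 0.1 kcal/mol away, inside the coarser rule's margin of 1.4 kcal/mol. With the class's median instead, -37.7 kcal/mol plus 1.7 kcal/mol makes -36.0 kcal/mol, 0.6 kcal/mol away from the computed -36.6 kcal/mol, outside the class's margin of 0.4 kcal/mol; the nearer estimate is the coarser one.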